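The change takes place on a cobalt complex that holds a hydride and an alkene, with the alkene bearing a pyridine ring: `[CoH:1]<-1(<-[P:4](c2ccccc2)(c2ccccc2)c2ccccc2)(<-[CH2:5]=[CH:6]1c1ccc(cn1)OC[C@@H]1CCN1)(<-[C-]#[O+])<-[C-:3]#[O+]>>[Co:1]([CH2:5][CH2:6]c1ncc(cc1)OC[C@@H]1CCN1)(<-[C-:3]#[O+])(<-[P:4](c1ccccc1)(c1ccccc1)c1ccccc1)<-[C-]#[O+]`. C6-H1 forms, and Co1-H1 and Co1-C6 pass into an agostic contact. The step is a hydride shift from cobalt to the inner carbon of a bound alkene. The drawing leaves it out, but at the end H1 and C6 are still held by Co1, an agostic contact. The origin of both geometries and energies is OrbMol v2, which is a neural network potential; OrbMol v2 was fitted to ωB97M-V/def2-TZVPD, and a small network trained at this level on like steps corrected both geometries and energies. The ligands of Co1 at the start include triphenylphosphine and two carbon monoxide ligands. The alkene holds cobalt side-on through C5 and C6, C6 carries the pyridine ring, and an ether on that ring leads to an azetidine. At the start P4 stands opposite H1 on Co1, and at the end it still stands opposite H1. At the start the alkene is already lined up with the bond from Co1 to H1. In the final form C5 is an alkyl carbon on Co1, while C6 bears the former H1 and the pyridine ring.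

The forecaster had the drawing, the kind of step, the method and a note on the starting form, but no number. The forecaster read the start as a saturated hydride and reasoned that the strongly donating phosphine made the hydride more electron-rich and its bond to Co1 somewhat weaker. It judged that the carbonyl ligands, by drawing electron density from the metal, kept the alkene fairly electrophilic, and that the existing alignment left little reorganisation, which made migration easy. The forecaster saw a single penalty in this direction of insertion: H1 had to reach C6, the more hindered carbon, which also lost its conjugation with the ring as it became saturated. It reasoned, however, that the ring could stabilise developing charge at C6, that C5 stayed on the metal as an unhindered primary carbon, and that the distant ether and azetidine mattered little. It judged the product an unsaturated alkyl that traded the alkene hold and a strong metal-hydrogen bond for a new carbon-hydrogen bond and a metal-carbon bond, with a hydrogen on C6 partly filling the vacant site and softening the cost. It therefore expected a mildly uphill step with a somewhat late saddle point. It also reasoned that hydrogen transfer on a metal tends to keep the hydrogen near cobalt, leaving Co1-H1 only modestly stretched and C6-H1 still long.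

What does the step cost in energy? Counting starts at the starting form, in gas-phase electronic energy. The path crosses a saddle point 5.0 kcal/mol above the start. A single starting conformer underlies the barrier. For the barrier the guess stood at 11.0 kcal/mol, 6.0 kcal/mol too high. Counted from the start, the final form is 3.0 kcal/mol higher, which leaves a barrier of 2.0 kcal/mol for the way back. The forecast of 5.0 kcal/mol for the end minus the start lay 2.0 kcal/mol too high. One barrier of the step, forward or back, is near the method's error. Zero-point energy is left out of the electronic energies, and a hydrogen moves in this step.

Where does the moving hydrogen stand along its path? At the transition state C6-H1 is 1.59 Å, in the second minimum 1.23 Å. For C6-H1 at the saddle the guess came to 1.68 Å, 0.09 Å too long. And how firmly does cobalt keep it? Co1-H1 measures 1.50 Å in the transition state, against 1.48 Å in the first minimum and 1.62 Å in the second minimum. For Co1-H1 at the saddle the guess came to 1.56 Å, 0.06 Å too long. What happens to the carbon that receives it? At the saddle point Co1-C6 reads 2.13 Å; it is 2.20 Å in the first minimum and 2.14 Å in the second minimum. How does the former alkene respond? Co1-C5 moves from 2.06 Å at the saddle point to 1.97 Å in the second minimum, and C6-C5 passes from 1.37 Å through 1.41 Å at the transition state to 1.48 Å. And the ligands that stay on cobalt? In the first minimum Co1-P4 is 2.19 Å, at the saddle point 2.16 Å, in the second minimum 2.13 Å, and in the first minimum Co1-C3 is 1.76 Å, at the transition state 1.79 Å, in the second minimum 1.82 Å. What is the shape of the triangle of Co1, H1 and C6? The angle Co1-H1-C6 measures 87° at the saddle.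

All three points were treated with paired spins, as a singlet. Forms with the ligands rearranged were not computed. No other reactive group of the molecule was tested. This is one step of the cycle, from a complex taken as formed. Which carbon ends on cobalt was set by the drawing and not found by the calculation.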